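Which bonds change in the step `CC(C)/[CH:7]=[S+:1]/[O-:4].Brc1ccc([C:6]#[CH:8])cc1>>CC(C)[C@@H:7]1[S:1][O:4][CH:8]=[C:6]1c1ccc(Br)cc1`, and how high is its barrier?

Two bonds form, C7-C6 and O4-C8, and no bond breaks. C7-S1 drops to a single bond. C6-C8, a triple bond as drawn, drops to a double bond. These changes fall on a chain of three atoms in one partner and on two atoms in the other. The chain runs C7, S1, O4. C7 carries one hydrogen and the isopropyl group, S1 bears the formal positive charge and O4 the formal negative charge. The other partner is a terminal alkyne: C6 carries the bromophenyl group, with bromine para to the alkyne, and C8 carries the hydrogen. The drawn product also settles which end meets which. C7 is joined to the aryl-bearing C6, and O4 to the terminal C8. The two ends of the chain are therefore the atoms that take up the new bonds, and S1 stands between them. At the saddle point the reacting atoms form a ring of five atoms.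

The product as drawn has a ring of five atoms, running C7, S1, O4, C8, C6 and back to C7. It bears no formal charges. Sulfur stands between C7 and O4, and oxygen between S1 and C8. The double bond of the ring lies between C6 and C8, C6 still holds the aryl group, and C8 still holds its hydrogen. C7 still holds the isopropyl group and is drawn as a stereocentre.

Each number in a solvent rests on single points at the gas-phase geometries, in electronic energy at B3LYP-D3(BJ)/def2-SVP, and is set against the gas phase; the barrier is counted from the complex of the two partners; up to 0.5 kcal/mol counts as about the same. For this step the calculation gives a barrier of 18.0 kcal/mol in the gas phase. The conductor-like model raises the barrier by 1.8 kcal/mol in acetonitrile and raises it by 1.0 kcal/mol in toluene. SMD raises the barrier by 1.3 kcal/mol in acetonitrile and raises it by 0.5 kcal/mol in toluene: the second counts as about the same as in the gas phase. Which of the two continuum models is used, the conductor-like one or SMD, moves the barrier by no more than 0.5 kcal/mol for either solvent. By charge is meant the IAO charge. The labelled atoms are C7, S1 and O4 of the chain and the alkyne carbons C6 and C8: at them C7-C6 and O4-C8 form, C7-S1 drops to a single bond and C6-C8 drops to a double bond, while S1-O4 is drawn single on both sides. At the transition state the labelled atoms bear 0.50 e less charge, signs aside, than at the reactant end of the path. In every 100 steps computed alike whose labelled atoms bear over 0.10 e less charge, signs aside, at the transition state, acetonitrile in the conductor-like model lowers the barrier in 31, raises it in 34 and leaves it about the same in 35: this step belongs to the 34 with the higher barrier; in SMD acetonitrile raises this step's barrier. Oxidised sulfur needs a larger basis than def2-SVP. On the same geometries the more reliable ωB97M-V/def2-TZVP gives this step a gas-phase barrier of 26.8 kcal/mol.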